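Start with the groups on the reacting atoms, as you see them in `C[C:7]#[N+:3][CH2-:4].CCO[C:1](C)=[CH2:5]>>CCO[C@@:1]1(C)[C:7](C)=[N:3][CH2:4][CH2:5]1`. The step drawn here, read from left to right, is a 1,3-dipolar cycloaddition of a nitrile ylide to an alkene. What do you find on the nitrile ylide `[CH2-:4][N+:3]#[C:7]C`? Its chain runs C7, N3, C4: C7 carries a methyl group and is triple-bonded to the nitrogen, N3 bears the formal plus charge, and C4 is a methylene end with the formal minus charge. And on the alkene `[CH2:5]=[C:1](C)OCC`? C1 carries an ethoxy group and a methyl group, and C5 is a methylene end. Which bonds change? Two bonds form: C7-C1 and C4-C5. The double bond C1-C5 drops to a single bond. The carbon-nitrogen triple bond of the ylide is drawn as a double bond in the product, and neither formal charge appears there. What do you get? You get `CCO[C@:1]1(C)[CH2:5][CH2:4][N:3]=[C:7]1C`, whose five-membered ring holds C1, C7, N3, C4 and C5. In this product C1 is a stereocentre, bonded to the ethoxy oxygen, its methyl group, C7 and C5. The barriers told here are electronic energies, all at B3LYP-D3(BJ)/def2-SVP; the structures are the gas-phase ones throughout, and a solvent model is laid on them in single-point calculations; every barrier is taken from the separated molecules. This step's barrier is 8.8 kcal/mol in the gas phase and 9.8 kcal/mol in a conductor-like polarizable continuum model of toluene: a change of +1.0 kcal/mol. Among the steps counted for the class, 166 in all, the median of the shifts is +1.0 kcal/mol, and +0.5 kcal/mol to +1.5 kcal/mol is the span of eight in ten; this step is one of the counted; it lies within that span. For a further step that belongs to this class, its barrier in the gas phase plus 1.0 kcal/mol stands for the one in the conductor-like model of toluene, the margin being 0.5 kcal/mol, the span's greatest distance from the median; the margin speaks of the shift alone and leaves open whether the continuum model is right. For the step at hand, 8.8 kcal/mol plus 1.0 kcal/mol gives 9.8 kcal/mol, the very value computed in the conductor-like model of toluene, to the tenth; had nothing been added, 1.0 kcal/mol would lie between the two.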